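Question: what barriers do the four possible cycloadditions of a nitrone onto an alkene bearing a cyano group and a methoxy group have, and how do they compare?

Answer. The nitrone is `CC(=O)/[CH:8]=[N+:4](/C)[O-:7]`: C8 bears an acetyl group and a hydrogen and is double-bonded to N4, N4 bears a methyl group and O7, and O7 carries the negative charge. The alkene is `CO/[CH:9]=[CH:3]/C#N`: C9 bears a methoxy group, C3 bears a cyano group, and C9 and C3 share the double bond.

C8 and O7 must each find a new partner on the alkene, so two bonds form in every path and a ring of five atoms closes, made up of O7, N4, C8 and the two alkene carbons. The atoms can pair in two ways. One pairing is drawn here for the exo cyano-bearing carbon at carbon path: `CC(=O)/[CH:8]=[N+:4](/C)[O-:7].CO/[CH:9]=[CH:3]/C#N>>CO[C@H:9]1[O:7][N:4](C)[C@H:8](C(C)=O)[C@@H:3]1C#N`. C8-C3 forms and O7-C9 forms, C8-N4 drops to a single bond and C3-C9 drops to a single bond. The other pairing puts the cyano-bearing carbon at oxygen: C8-C9 forms and O7-C3 forms, giving rings such as `CO[C@H]1[C@H](C#N)ON(C)[C@@H]1C(C)=O`. Each pairing has an exo and an endo path, with the cyano group as the reference group.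

From the structures one would expect the acetyl group to make C8 the electrophilic end of the nitrone and O7 the nucleophilic end. The forecaster reasoned that the methoxy group would push density onto C3 and that C9 would best tolerate positive character. The forecaster expected that both paths with the cyano-bearing carbon at carbon would lie well below the two with it at oxygen. The forecaster thought that the endo approach would bring the cyano group or the methoxy group close to the methyl group and the acetyl group. The forecaster expected that the exo approach would lie lower in each pairing.

The setting, unless another is named: electronic energy, ωB97M-V/def2-TZVP//B3LYP-D3(BJ)/def2-SVP, the gas phase, with a barrier measured from the separated molecules. For the four paths, the blind forecast that the barriers would rise in the order the exo cyano-bearing carbon at carbon path, the endo cyano-bearing carbon at carbon path, the exo cyano-bearing carbon at oxygen path and the endo cyano-bearing carbon at oxygen path does not hold: in rising order of the barrier in electronic energy above the separated molecules at ωB97M-V/def2-TZVP//B3LYP-D3(BJ)/def2-SVP in the gas phase: the endo cyano-bearing carbon at carbon path, 9.3 kcal/mol; the exo cyano-bearing carbon at carbon path, 13.1 kcal/mol; the exo cyano-bearing carbon at oxygen path, 17.0 kcal/mol; the endo cyano-bearing carbon at oxygen path, 19.0 kcal/mol.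

What do the transition states look like? The bond orders are of Wiberg's kind, in the IAO basis, at B3LYP-D3(BJ)/def2-SVP. The saddle point of the drawn reaction shows lengths of 2.22 Å for C8-C3 and 1.96 Å for O7-C9 at the transition state of the exo cyano-bearing carbon at carbon path. There, C8-C3 has made 39% of its change in bond order, and O7-C9 has made 43% of its change in bond order. In this structure at the transition state of the exo cyano-bearing carbon at carbon path, O7-C9 and C8-C3 are about equally far along.

With the cyano-bearing carbon at oxygen the partners change, and the endo saddle point shows lengths of 2.10 Å for C8-C9 and 2.01 Å for O7-C3 at the transition state of the endo cyano-bearing carbon at oxygen path. In that structure C8-C9 has made 50% of its change in bond order, and O7-C3 has made 42% of its change in bond order. Its exo counterpart has lengths of 2.00 Å for C8-C9 and 2.13 Å for O7-C3 at the transition state of the exo cyano-bearing carbon at oxygen path. Here C8-C9 has made 52% of its change in bond order, and O7-C3 has made 37% of its change in bond order.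

Back with the cyano-bearing carbon at carbon, the endo saddle point shows lengths of 2.16 Å for C8-C3 and 1.97 Å for O7-C9 at the transition state of the endo cyano-bearing carbon at carbon path. At this point C8-C3 has made 40% of its change in bond order, and O7-C9 has made 41% of its change in bond order. For this structure too, at the transition state of the endo cyano-bearing carbon at carbon path, O7-C9 and C8-C3 are about equally far along. On position along the path, the transition state is central in all four paths.

Now the two paths with the cyano-bearing carbon at carbon, side by side. The endo cyano-bearing carbon at carbon path is favoured over the exo cyano-bearing carbon at carbon path, of the paths computed, and the barrier in electronic energy above the separated molecules at ωB97M-V/def2-TZVP//B3LYP-D3(BJ)/def2-SVP in the gas phase of the exo cyano-bearing carbon at carbon path lies 3.8 kcal/mol above that of the endo cyano-bearing carbon at carbon path. Against the same endo path, the barrier in electronic energy above the separated molecules at ωB97M-V/def2-TZVP//B3LYP-D3(BJ)/def2-SVP in the gas phase of the exo cyano-bearing carbon at oxygen path lies 7.7 kcal/mol above that of the endo cyano-bearing carbon at carbon path. The remaining comparison is this: the barrier in electronic energy above the separated molecules at ωB97M-V/def2-TZVP//B3LYP-D3(BJ)/def2-SVP in the gas phase of the endo cyano-bearing carbon at oxygen path lies 9.7 kcal/mol above that of the endo cyano-bearing carbon at carbon path.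

And the reaction energies of the four paths? In rising order of the reaction energy in electronic energy between the separate, relaxed molecules of the two sides at ωB97M-V/def2-TZVP//B3LYP-D3(BJ)/def2-SVP in the gas phase: the endo cyano-bearing carbon at carbon path, -32.6 kcal/mol; the exo cyano-bearing carbon at carbon path, -30.0 kcal/mol; the exo cyano-bearing carbon at oxygen path, -22.9 kcal/mol, and the endo cyano-bearing carbon at oxygen path, -22.0 kcal/mol, about the same.

Does the reaction energy go along with the barrier here?

Among the four paths, in every pair that differs in both, the lower barrier in electronic energy above the separated molecules at ωB97M-V/def2-TZVP//B3LYP-D3(BJ)/def2-SVP in the gas phase goes with the lower reaction energy between the separate, relaxed molecules of the two sides; in one further pair the barrier differs though the reaction energy does not.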